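I keep seeing different numbers for the barrier of this reaction, so which one is the barrier?

Start with the drawing: `c1cc(-[c:2]2nc[cH:4][n:5][n:3]2)co1.Fc1ccccc1[C:1]#[CH:9]>>Fc1ccccc1-[c:1]1[c:2](-c2ccoc2)nc[cH:4][cH:9]1.[N:3]#[N:5]`. In the ring, C2 bears the furan ring and has N3 on one side and an unlabelled ring nitrogen on the other. C4 bears a hydrogen and is bonded to N5, and N5 is bonded to N3. In the alkyne, C1 bears the fluorophenyl ring and C9 bears a hydrogen. Two bonds form, C4-C9 and C2-C1. Two break, C4-N5 and N3-C2, and N3 and N5 leave as dinitrogen.

The step drawn here, read from left to right, is a Diels-Alder reaction of a triazine or pyridazine with an alkyne in which dinitrogen leaves in the same kinetic step. From the saddle point the path followed at this level leads down to the aromatic ring and dinitrogen and passes the bicyclic adduct's geometry without stopping at a minimum.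

So how high is the saddle point of this step, where does the count begin, and how does the number respond to a change of level?

Let us fix one convention: the level is ωB97M-V/def2-TZVP//B3LYP-D3(BJ)/def2-SVP in the gas phase, the energies are given in electronic energy and a barrier is counted from the separated molecules, unless something else is named. The calculation places the saddle point at a 22.6 kcal/mol barrier in electronic energy above the separated molecules at ωB97M-V/def2-TZVP//B3LYP-D3(BJ)/def2-SVP in the gas phase.

Now the starting point. The two molecules also form a complex, a minimum at the reactant end of the path. Counting from that minimum yields a 29.7 kcal/mol barrier in electronic energy above the complex of the two partners at ωB97M-V/def2-TZVP//B3LYP-D3(BJ)/def2-SVP in the gas phase. Both numbers describe one and the same saddle point.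

How far apart do the two zeros lie at the level that produced the geometries? Counted from the complex of the two partners the barrier in electronic energy at B3LYP-D3(BJ)/def2-SVP in the gas phase is 9.3 kcal/mol higher than counted from the separated molecules. The depth of the complex is no sharp number here: in a double-zeta basis close partners borrow each other's basis functions, and that lowers both the complex and the transition state by a few kcal/mol against the separated molecules.

Next, keep the structures as they are and change only the level at which their energies are evaluated. The barrier in electronic energy above the separated molecules in the gas phase, always with the saddle point and the minima on both sides as optimised at B3LYP-D3(BJ)/def2-SVP, comes to 14.5 kcal/mol at B3LYP-D3(BJ)/def2-SVP, 18.7 kcal/mol at B3LYP-D3(BJ)/def2-TZVP, 22.7 kcal/mol at M06-2X/def2-TZVP, 12.3 kcal/mol at PBE0-D3(BJ)/def2-SVP and 22.6 kcal/mol at ωB97M-V/def2-TZVP.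

Each shift can be read against the level of the geometries. Changing the basis set comes first, and from B3LYP-D3(BJ)/def2-SVP to B3LYP-D3(BJ)/def2-TZVP//B3LYP-D3(BJ)/def2-SVP the barrier, counted from the separated molecules, rises by 4.2 kcal/mol; both barriers are in electronic energy in the gas phase. The same reference serves for the next comparison, where from B3LYP-D3(BJ)/def2-SVP to M06-2X/def2-TZVP//B3LYP-D3(BJ)/def2-SVP the barrier, counted from the separated molecules, rises by 8.2 kcal/mol; both barriers are in electronic energy in the gas phase. One more comparison remains, and there from B3LYP-D3(BJ)/def2-SVP to PBE0-D3(BJ)/def2-SVP//B3LYP-D3(BJ)/def2-SVP the barrier, counted from the separated molecules, falls by 2.2 kcal/mol; both barriers are in electronic energy in the gas phase.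

Where does the step lead? The path shows a -88.6 kcal/mol reaction energy in electronic energy between the minima at the two ends of the path at B3LYP-D3(BJ)/def2-SVP in the gas phase. The step has a -93.1 kcal/mol reaction energy in electronic energy between the minima at the two ends of the path at ωB97M-V/def2-TZVP//B3LYP-D3(BJ)/def2-SVP in the gas phase.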